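The forecaster thought at once of a methyl group handed from one molecule to the other inside a small ring. It reasoned that a carbon caught between two centres would have nothing to support it while it bridged them.

What do the drawn structures say? The reactants are the imine `[H]/[N:2]=[CH:3]/C` and the diazene `[H]/N=[N:1]/[CH3:4]`; the product is the single molecule `[H]/N=[N:1]\[NH:2][CH:3](C)[CH3:4]`. In the diazene the methyl carbon C4 is bonded to N1. In the product C4 is bonded to C3, and N1 is bonded to N2. So C4-C3 forms, N1-N2 forms and N1-C4 breaks. C3-N2, drawn double in the imine, drops to a single bond. The four reacting atoms make a ring of four at the saddle point.

How high did the forecaster think the barrier would be? The forecaster reasoned that a methyl transfer of this kind should cost more than the transfer of a proton or a heteroatom in the same ring. It thought that the imine nitrogen would attack the diazene nitrogen only weakly, so that the new nitrogen-nitrogen bond would give the bridging carbon little help. The forecaster judged that the methyl substituents on both partners would change nothing in this. A high barrier was therefore expected.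

Where did it place the transition state? The forecaster argued that a strong carbon-carbon bond and a weak nitrogen-nitrogen bond would be won against two carbon-nitrogen bonds lost, so that the two sides should lie close in energy. From this it inferred that the transition state would be central. The breaking bond to the methyl carbon was expected to be stretched, and the new nitrogen-nitrogen bond was expected to stand beyond its final length.

What does the geometry of the saddle point look like? The calculation gives C4-C3 at 2.29 Å and N1-N2 at 1.99 Å and N1-C4 at 2.25 Å at the transition state.

How far has each bond changed there? A word on the measures: charges are IAO charges and bond orders are Wiberg bond orders in the IAO basis, at B3LYP-D3(BJ)/def2-SVP on the data set's geometries. On the bond that breaks: N1-C4 has made 59% of its change in bond order at the transition state. On the two that form: C4-C3 has made 38% of its change in bond order, and N1-N2 has made 34% of its change in bond order. Across the ring, on average the three forming and breaking bonds stand at 44% of their change in bond order. The calculation also gives C3-N2 with a bond order of 1.48, and for the whole ring a synchronicity of 0.83 at the transition state.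

Where does the charge sit? The calculation puts C4 with a charge of -0.43 e at the transition state and N2 with a charge of -0.42 e. The other two ring atoms are N1 with a charge of 0.01 e and C3 with a charge of 0.03 e.

What do the energies refer to? Here the convention is needed: unless something else is named, an energy here is an electronic energy at B3LYP-D3/TZVP in the gas phase, and a barrier is counted from the separate reactants, each as the data set optimised it on its own. The RGD1 data set gives the energies, at B3LYP-D3/TZVP; ours, on the set's geometries, are the bond orders and charges, at B3LYP-D3(BJ)/def2-SVP; the set assigned the saddle point to this reaction with a trained classifier, and it reports no path followed from it at a DFT level.

How high is the climb? The calculation gives a barrier of 64.5 kcal/mol in electronic energy at B3LYP-D3/TZVP in the gas phase (above the separate reactants, each as the data set optimised it on its own).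

What lies on the product side? The calculation gives a reaction energy of -15.1 kcal/mol in electronic energy at B3LYP-D3/TZVP in the gas phase (between the molecules of the two sides, each as the data set optimised it on its own). For the way back it gives a reverse barrier in electronic energy at B3LYP-D3/TZVP in the gas phase (above the product as the data set optimised it on its own) that comes to 79.6 kcal/mol.

What became of the forecast, item by item? On the barrier: the blind forecast of 52.0 kcal/mol for the barrier in electronic energy at B3LYP-D3/TZVP in the gas phase (above the separate reactants, each as the data set optimised it on its own) came out 12.5 kcal/mol too low. On the place of the saddle point between the two sides: the blind forecast that the transition state would be central holds: this is a central transition state. On the new nitrogen-nitrogen bond: the blind forecast of 1.95 Å for N1-N2 at the transition state came out 0.04 Å too short, which counts as a hit. On the bond to the methyl carbon: the forecast of 2.05 Å for N1-C4 came out 0.20 Å too short. A second calculation, at the more reliable ωB97M-V/def2-TZVP//B3LYP-D3(BJ)/def2-SVP and with each molecule at its lowest located minimum, gives this step a forward barrier of 79.5 kcal/mol.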